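`NC[C:1]#[N:5].C[O:8][CH2:10]C>>C[O:8]/[C:1](CN)=[N:5]\[CH2:10]C` is the first reaction, and `[H]/N=C/[CH:3]=[CH:11]/[O:7][C:9]#N>>[H]/N=C/[CH:3]([C:9]#N)[CH:11]=[O:7]` is the second reaction. Which has the higher barrier, the nitrile and the ether that end up as one molecule, or the lone cyano compound that moves its cyano group from oxygen to carbon, and how wide is the gap between them in electronic energy and in free energy?

Start with the first reaction, the way I read any scheme: what goes in, what it carries, what comes out. On the left stand two small open-chain molecules. `NC[C:1]#[N:5]` is aminoacetonitrile, a methylene carbon that bears an amino group on one side and a nitrile on the other. C1 is the nitrile carbon, N5 is the nitrile nitrogen, and a triple bond joins them. `C[O:8][CH2:10]C` is ethyl methyl ether. O8 holds a methyl group on one side and an ethyl group on the other, and C10 is the methylene carbon of that ethyl group, the one bonded to O8.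

Now the changes. C10-O8 breaks, and the ether comes apart into a methoxy part and an ethyl part. O8-C1 forms, and the methoxy part is now bonded to the former nitrile carbon. C10-N5 forms, and the ethyl part is now bonded to the former nitrile nitrogen. C1-N5 drops to a double bond. The amino group, its methylene carbon and the methyl end of the ethyl group take no part and are carried along unchanged. The product, `C[CH2:10]/[N:5]=[C:1](/CN)[O:8]C`, is one molecule. It has what the left side lacked: a carbon-nitrogen double bond with an aminomethyl group and a methoxy group on C1 and an ethyl group on N5. The reacting atoms C1, N5, C10 and O8 form a ring of four atoms at the transition state, two atoms from the nitrile and two from the ether.

The second reaction has a single molecule on its left, `[H]/N=C/[CH:3]=[CH:11]/[O:7][C:9]#N`, an open chain. At one end stands a nitrogen with its hydrogen, double-bonded to a carbon: an imine group. That carbon is bonded to C3, C3 is double-bonded to C11, and C11 bears O7. O7 in turn holds C9, the carbon of a cyano group, and the cyano group hangs on that oxygen.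

Here O7-C9 breaks and C3-C9 forms: the cyano group leaves the oxygen and lands on C3. C11-O7 rises to a double bond. C11-C3 drops to a single bond. One bond forms and one breaks, with the other two counted apart. The product, `[H]/N=C/[CH:3]([C:9]#N)[CH:11]=[O:7]`, carries an aldehyde group, with C11 doubly bonded to O7. C3 now holds the imine carbon, the cyano group, the aldehyde carbon and one hydrogen. The imine group and the triple bond of the cyano group stand the same on both sides of the arrow. The reacting atoms C3, C11, O7 and C9 form a ring of four atoms at the transition state.

Side by side, the drawings share some features. In each, a bond to oxygen breaks and the oxygen stays in the product. In each, four reacting atoms make the ring at the transition state. In each, a carbon-nitrogen triple bond stands on the left, and a nitrogen group takes no part: the amino group in the first reaction, the imine group in the second reaction. They part ways on that triple bond. In the first reaction it is the reacting bond and ends double; in the second reaction the cyano group keeps it and simply changes its place. The first reaction forms two new bonds, the second reaction one. The oxygen ends with two single bonds to carbon in the first reaction and with a double bond to one carbon in the second reaction. In much else they differ too, and the drawings show it.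

Counting the species on each left side, two molecules go into the first reaction, one into the second reaction; in neither is a hydrogen among the atoms whose bonds form or break.

The level is ωB97M-V/def2-TZVP on geometries from B3LYP-D3(BJ)/def2-SVP in the gas phase throughout; the first reaction's barriers are counted from the separated molecules, the second's from the minimum at the reactant end of the path. Zero-point and thermal terms come from a frequency calculation at B3LYP-D3(BJ)/def2-SVP, at 298.15 K.

From electronic energy to free energy, the first reaction's barrier in kcal/mol reads 77.1 (electronic energy), 76.4 (zero-point energy added), 76.2 (enthalpy), 88.0 (free energy, harmonic, 1 atm), 86.6 (free energy, low modes after Grimme, 1 M).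

For the second reaction, in kcal/mol: 64.2 in electronic energy, 62.1 with zero-point energy, 61.9 as an enthalpy, 62.5 as a free energy (harmonic, 1 atm), 62.5 as a free energy (low modes after Grimme, 1 M).

The nitrile and the ether start as two separate molecules on the left of their drawing, and the cyano compound starts as one on the left of its own. From 1 atm to 1 M: the first reaction's free-energy barrier, in which two molecules become one saddle point, falls by 1.9 kcal/mol at 298.15 K (RT ln 24.46); the second reaction's, in which one species goes in, stays as it is. Apart from the standard state, the last step moves the first reaction's barrier by +0.5 and the second's by 0.0 kcal/mol: the low modes' treatment after Grimme.

For the nitrile with its ether and for the lone cyano compound, the first reaction's barrier is the higher in both: by 12.9 kcal/mol in electronic energy and by 24.1 kcal/mol in free energy (low modes after Grimme, 1 M), a gap wider by 11.2 kcal/mol. One drawing joins two molecules through a ring of four reacting atoms, and the other moves a cyano group within one molecule through a ring of four reacting atoms. Zero-point energy changes the first reaction's barrier less the second's by +1.4, the step to enthalpy by 0.0, the step to free energy by +11.2 and the last step by -1.4 kcal/mol: +11.2 kcal/mol in all, from +12.9 kcal/mol in electronic energy to +24.1 kcal/mol in free energy (low modes after Grimme, 1 M); a plus raises the first reaction's barrier against the second's. The largest of the four parts is that of the step to free energy; the step to free energy and the last step pull against each other.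

Turning to the two molecules of the nitrile and ether and the one molecule of the cyano shift, going from enthalpy to free energy (harmonic, 1 atm) moves the first reaction's barrier by +11.8 and the second reaction's by +0.6 kcal/mol: the first reaction's step is the higher by 11.2 kcal/mol. The nitrile and the ether are one structure at the saddle point of the first reaction. Of the first reaction's step of +11.8 kcal/mol from enthalpy to free energy (harmonic, 1 atm), translation gives +10.7, rotation +5.7, the vibrations -4.6 kcal/mol. The cyano compound is one molecule on the left and still one structure at its own saddle point. The second reaction: translation 0.0, rotation 0.0, vibrations +0.6 kcal/mol: together the step of +0.6 kcal/mol from enthalpy to free energy (harmonic, 1 atm). With the joined pair and the lone molecule side by side, of the two steps from enthalpy to free energy, the motion of whole molecules (translation and rotation) gives +16.4 in the first reaction and 0.0 kcal/mol in the second reaction: in the first reaction the vibrations give back a part of what the lost motion costs. Here, for the nitrile with its ether against the cyano shift, the step from enthalpy to free energy is the higher for the reaction from two molecules, as in 100 of 100 pairs of this kind.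

Two molecules that move and turn freely become one structure at the saddle point; motions of whole molecules become vibrations, entropy is lost, and at 298.15 K that loss raises the free-energy barrier.

Taking each drawing on its own, the step that moves the barrier most is the step from enthalpy to free energy (harmonic, 1 atm) in the first reaction (+11.8 kcal/mol) and the step from electronic energy to electronic energy with zero-point energy in the second (-2.1 kcal/mol).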